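On the nitrone `[CH2:5]=[N+:3]([O-:6])CC(=O)OC`, N3 bears a methylene arm that ends in the ester group, C5 is an unsubstituted methylene end, and O6 carries the formal negative charge. On the alkyne `[CH:2]#[C:1]c1ccncc1`, C2 is the terminal carbon with its hydrogen, and C1 bears the pyridine ring. Drawn with its labels, the step is `COC(=O)C[N+:3](=[CH2:5])[O-:6].c1cc([C:1]#[CH:2])ccn1>>COC(=O)C[N:3]1[CH2:5][CH:2]=[C:1](c2ccncc2)[O:6]1`. Two bonds form, C5-C2 and O6-C1, while C5-N3 drops to a single bond and C1-C2 drops from a triple to a double bond.

The step drawn here, read from left to right, is a 1,3-dipolar cycloaddition of a nitrone to an alkyne.

The forecaster reasoned that the alkyne is a poor partner because its linear geometry must bend. It reasoned that the pyridine ring and the small nitrone carbon would help. The forecaster expected the cost to lie in the conjugation lost from both partners. The forecaster reasoned that two pi bonds would give way to two sigma bonds, and that the adduct would lie strongly downhill. It expected the weak nitrogen-oxygen single bond to temper that gain.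

For the energies, what follows is electronic energy at ωB97M-V/def2-TZVP on geometries from B3LYP-D3(BJ)/def2-SVP in the gas phase, with each barrier counted from the separated molecules, wherever nothing else is named. The calculation assigns this step a barrier that comes to 9.1 kcal/mol above the separated molecules, in electronic energy at ωB97M-V/def2-TZVP//B3LYP-D3(BJ)/def2-SVP in the gas phase. As to the height of this climb, the blind forecast of 13.0 kcal/mol for the barrier in electronic energy above the separated molecules at ωB97M-V/def2-TZVP//B3LYP-D3(BJ)/def2-SVP in the gas phase proved 3.9 kcal/mol too high.

Other kinds of energy describe the same saddle point. Zero-point energy enters with a barrier that comes to 10.2 kcal/mol above the separated molecules, in electronic energy with zero-point energy at ωB97M-V/def2-TZVP//B3LYP-D3(BJ)/def2-SVP in the gas phase. Enthalpy brings a barrier that comes to 9.8 kcal/mol above the separated molecules, in enthalpy at ωB97M-V/def2-TZVP//B3LYP-D3(BJ)/def2-SVP in the gas phase. The harmonic free energy shows a barrier that comes to 22.9 kcal/mol above the separated molecules, in free energy (harmonic, 1 atm) at ωB97M-V/def2-TZVP//B3LYP-D3(BJ)/def2-SVP in the gas phase.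

The treatment of low modes after Grimme gives each vibration an entropy between that of a harmonic oscillator and that of a free rotor, the softer the vibration the closer to the rotor, and it leaves zero-point energy and enthalpy harmonic. That treatment yields a barrier that comes to 23.8 kcal/mol above the separated molecules, in free energy (low modes after Grimme, 1 atm) at ωB97M-V/def2-TZVP//B3LYP-D3(BJ)/def2-SVP in the gas phase. A change of standard state in the harmonic treatment gives a barrier that comes to 21.0 kcal/mol above the separated molecules, in free energy (harmonic, 1 M) at ωB97M-V/def2-TZVP//B3LYP-D3(BJ)/def2-SVP in the gas phase. The same change with the low modes after Grimme gives a barrier that comes to 21.9 kcal/mol above the separated molecules, in free energy (low modes after Grimme, 1 M) at ωB97M-V/def2-TZVP//B3LYP-D3(BJ)/def2-SVP in the gas phase.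

The count can also start at the complex of the two partners. From that zero the calculation has a barrier that comes to 15.1 kcal/mol above the complex of the two partners, in electronic energy at ωB97M-V/def2-TZVP//B3LYP-D3(BJ)/def2-SVP in the gas phase. The harmonic free energy there shows a barrier that comes to 17.4 kcal/mol above the complex of the two partners, in free energy (harmonic, 1 atm) at ωB97M-V/def2-TZVP//B3LYP-D3(BJ)/def2-SVP in the gas phase. Low modes after Grimme give a barrier that comes to 16.6 kcal/mol above the complex of the two partners, in free energy (low modes after Grimme, 1 M) at ωB97M-V/def2-TZVP//B3LYP-D3(BJ)/def2-SVP in the gas phase.

The two zeros can also be set against each other. Counted from the complex of the two partners the barrier in electronic energy at B3LYP-D3(BJ)/def2-SVP in the gas phase is 9.5 kcal/mol higher than counted from the separated molecules. The depth of the complex is no sharp number here: in a double-zeta basis close partners borrow each other's basis functions, and that lowers both the complex and the transition state by a few kcal/mol against the separated molecules.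

The step ends with a reaction energy of -56.0 kcal/mol between the separate, relaxed molecules of the two sides, in electronic energy at ωB97M-V/def2-TZVP//B3LYP-D3(BJ)/def2-SVP in the gas phase. The blind forecast of -38.0 kcal/mol for the reaction energy in electronic energy between the separate, relaxed molecules of the two sides at ωB97M-V/def2-TZVP//B3LYP-D3(BJ)/def2-SVP in the gas phase proved 18.0 kcal/mol too high. The calculation also has a reaction energy of -50.0 kcal/mol between the minima at the two ends of the path, in electronic energy at ωB97M-V/def2-TZVP//B3LYP-D3(BJ)/def2-SVP in the gas phase. The same two minima carry a reaction energy of -46.9 kcal/mol between the minima at the two ends of the path, in electronic energy at B3LYP-D3(BJ)/def2-SVP in the gas phase.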